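What the forecaster could see: the structures, the bonds that change and the question asked. What it could not see: any number from the calculation. The drawing in front of it was `CC[C:8]#[N+:6][N-:5]C.CS[C:9]#[CH:4]>>CC[c:8]1[n:6][n:5](C)[c:9](SC)[cH:4]1`. As drawn, from left to right, this step is a 1,3-dipolar cycloaddition of a nitrile imine to an alkyne. Partner A is `CC[C:8]#[N+:6][N-:5]C`, which bears N5, N6 and C8, and partner B is `[CH:4]#[C:9]SC`, which bears C4 and C9.

Reading the drawing atom by atom: C8 carries the ethyl group and is triple-bonded to N6, which bears the formal plus. N6 is bonded to N5, which bears the formal minus and the methyl group. On the other molecule, C9 carries the methylthio group and is triple-bonded to C4, the terminal carbon with its hydrogen. Two bonds form, C8-C4 and N5-C9, and they close a ring of five atoms: N5, N6, C8, C4 and C9.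

The forecaster reasoned that C8 is the electrophilic end of the dipole and that C4 is the accessible end of the alkyne. It argued that the sulfur lone pair would stabilise the character building up on C9 as C8 starts to bond to C4. C8-C4 was expected to lead and N5-C9 to lag, with both bonds still long at the transition state. For the barrier, the forecaster judged the alkyl-substituted dipole to be reactive, and it thought the sulfur-bearing alkyne a reasonable match for it. It reasoned that bringing two molecules together would cost entropy on top of the electronic barrier. The forecaster concluded that the long forming bonds and the strongly exergonic closing of the ring should make the transition state early.

Now the calculation, and the convention for everything below: unless something else is named, an energy here is a free energy (harmonic, 1 atm) at ωB97M-V/def2-TZVP on geometries from B3LYP-D3(BJ)/def2-SVP in the gas phase and a barrier is counted from the separated molecules. The step has a barrier that comes to 17.4 kcal/mol in free energy (harmonic, 1 atm) above the separated molecules at ωB97M-V/def2-TZVP//B3LYP-D3(BJ)/def2-SVP in the gas phase. The blind forecast of 23.0 kcal/mol for the barrier in free energy (harmonic, 1 atm) above the separated molecules at ωB97M-V/def2-TZVP//B3LYP-D3(BJ)/def2-SVP in the gas phase was 5.6 kcal/mol too high.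

The path has a single stage, and its saddle point has a single imaginary frequency of 296i cm-1. The optimised structure there has C8-C4 at 2.30 Å at the transition state. The forecast of 2.22 Å for C8-C4 was 0.08 Å too short, which counts as a hit. Across the closing ring, the other contact is N5-C9 at 2.56 Å. The forecast of 2.48 Å for N5-C9 was 0.08 Å too short, which counts as a hit. For scale, the ring closes with C8-C4 at 1.42 Å at the product end of the path and N5-C9 at 1.36 Å. Over the whole step, the calculation has a -94.3 kcal/mol reaction energy in free energy (harmonic, 1 atm) between the separate, relaxed molecules of the two sides at ωB97M-V/def2-TZVP//B3LYP-D3(BJ)/def2-SVP in the gas phase.

Next, what it costs the two molecules to reach the saddle point. Partner A needs 7.4 kcal/mol of electronic energy to distort partner A into its transition-state shape at B3LYP-D3(BJ)/def2-SVP in the gas phase. Its counterpart needs 4.5 kcal/mol of electronic energy to distort partner B into its transition-state shape at B3LYP-D3(BJ)/def2-SVP in the gas phase. Against these stands an electronic interaction energy of -10.9 kcal/mol between the two distorted partners at the transition state at B3LYP-D3(BJ)/def2-SVP in the gas phase.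

Then the electrons, with the definitions fixed first: by bond order is meant the Wiberg bond order in the IAO basis, by charge the IAO charge, at B3LYP-D3(BJ)/def2-SVP. Charge moves between the molecules: partner A has given up 0.10 e of charge at the transition state, and partner B has taken up 0.10 e of charge at the transition state. The two new contacts carry a bond order of 0.23 for C8-C4 at the transition state and a bond order of 0.15 for N5-C9. At the transition state, the bonds of the starting molecules have a bond order of 2.10 for C8-N6 and a bond order of 2.56 for C4-C9, next to a bond order of 1.47 for N6-N5.

Last question: where the saddle point sits along the path. Measured against the whole change, C8-C4 stands at 17% of its change in bond order, and N5-C9 stands at 11% of its change in bond order. The two forming bonds have made 14% of their change in bond order on average, with a synchronicity of 0.81 at the transition state. The blind forecast that the transition state would be early holds: this is an early transition state.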